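Exam question: what happens, bond by bond, in the step `FC(F)(F)[C:5]#[N+:2][O-:8].[CH2:7]=[S:4]>>FC(F)(F)[C:5]1=[N:2][O:8][CH2:7][S:4]1`, and how high is its barrier?

C5-S4 and O8-C7 have to form. S4-C7 drops to a single bond, and C5-N2 drops to a double bond. The new ring holds five atoms: C5, N2, O8, C7 and S4.

The step drawn here, read from left to right, is a 1,3-dipolar cycloaddition of a nitrile oxide to a thiocarbonyl group.

Partner A is `[O-:8][N+:2]#[C:5]C(F)(F)F`, which bears N2, C5 and O8, and partner B is `[CH2:7]=[S:4]`, which bears S4 and C7. As drawn, O8 carries a formal negative charge and N2 a formal positive charge in partner A. The trifluoromethyl group sits on C5, a reacting atom, and C7 carries two hydrogens. Four questions are open. How far have the new bonds come at the transition state? Which pairing of frontier orbitals lies closer in energy? What does each partner pay to reach its transition-state shape? How high is the climb?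

The optimised saddle point has 2.47 Å for C5-S4 and 2.40 Å for O8-C7 at the transition state, and the ring closes with C5-S4 at 1.77 Å at the product end of the path and O8-C7 at 1.43 Å. By bond order is meant the Wiberg bond order in the IAO basis, by charge the IAO charge, at B3LYP-D3(BJ)/def2-SVP. In these terms, the bond order of C5-S4 at the transition state, 0.25, and that of O8-C7, 0.21, are about the same. For the progress of each new bond, C5-S4 has covered 23% of the way to its product bond order at the transition state, and O8-C7 has covered 20% of the way to its product bond order. Among the bonds already present, the calculation has C5-N2 with a bond order of 2.14, S4-C7 with a bond order of 1.74 and O8-N2 with a bond order of 1.48. As for its place on the path, the transition state is early, and the path runs in one stage.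

Turning to the frontier orbitals, the gap from the HOMO of partner B to the LUMO of partner A at B3LYP-D3(BJ)/def2-SVP, 5.3 eV, is smaller than the gap from the HOMO of partner A to the LUMO of partner B at B3LYP-D3(BJ)/def2-SVP, 5.8 eV.

Now the cost of reaching this geometry. Unless something else is named, an energy here is an electronic energy at ωB97X-D/def2-TZVP on geometries from B3LYP-D3(BJ)/def2-SVP in the gas phase, and a barrier is counted from the complex of the two partners. For the two partners, the electronic distortion energy of partner B at B3LYP-D3(BJ)/def2-SVP in the gas phase, 1.0 kcal/mol, is smaller than that of partner A, 10.3 kcal/mol. Set against these costs is an electronic interaction energy of -11.8 kcal/mol between the two distorted partners at the transition state at B3LYP-D3(BJ)/def2-SVP in the gas phase.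

The climb from the complex is the next question, and the calculation arrives at a barrier in electronic energy above the complex of the two partners at ωB97X-D/def2-TZVP//B3LYP-D3(BJ)/def2-SVP in the gas phase that comes to 7.1 kcal/mol. The path ends at the ring `FC(F)(F)C1=NOCS1`, with a -47.4 kcal/mol reaction energy in electronic energy between the minima at the two ends of the path at ωB97X-D/def2-TZVP//B3LYP-D3(BJ)/def2-SVP in the gas phase.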